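Student: When someone quotes the barrier for diazomethane adding to this vinylsilane, which number is meant?

Tutor: Let us begin with the drawn structures. The dipole `[CH2:2]=[N+:4]=[N-:3]` has a methylene end, C2, and a terminal nitrogen, N3. In the alkene `C[Si](C)(C)/[CH:9]=[CH:5]/C`, C9 bears the trimethylsilyl group and C5 bears a methyl group. C2-C9 forms and N3-C5 forms, and the product `C[Si](C)(C)[C@@H:9]1[CH2:2][N:4]=[N:3][C@H:5]1C` is a ring of five atoms.

From the structures alone, the forecaster reasoned that the alkene has no conjugating group to help the dipole, so it expected a harder climb than with an acrylate. It thought that the methyl group on C5 would be unhelpful, while the silyl group should polarise the alkene somewhat in favour of the drawn orientation, though it was probably mistaken about the silyl group, which tends to steer the dipole's nucleophilic carbon to the far end of the alkene, here C5. For the reaction energy, the forecaster argued that two pi bonds would be exchanged for two sigma bonds, so it expected a large release of energy.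

Before any value, a convention: what follows is electronic energy at ωB97M-V/def2-TZVP on geometries from B3LYP-D3(BJ)/def2-SVP in the gas phase wherever nothing else is named, with each barrier counted from the separated molecules. For the climb to the saddle point the calculation finds a barrier of 16.0 kcal/mol in electronic energy above the separated molecules at ωB97M-V/def2-TZVP//B3LYP-D3(BJ)/def2-SVP in the gas phase. On this height, the blind forecast of 17.0 kcal/mol for the barrier in electronic energy above the separated molecules at ωB97M-V/def2-TZVP//B3LYP-D3(BJ)/def2-SVP in the gas phase was 1.0 kcal/mol too high, which counts as a hit. As for the energy of the whole step, the blind forecast of -41.0 kcal/mol for the reaction energy in electronic energy between the separate, relaxed molecules of the two sides at ωB97M-V/def2-TZVP//B3LYP-D3(BJ)/def2-SVP in the gas phase was 1.7 kcal/mol too low, which counts as a hit.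

Now keep the saddle point and change the kind of energy. With the vibrational ground level counted in, the same saddle point stands at a barrier of 17.9 kcal/mol in electronic energy with zero-point energy above the separated molecules at ωB97M-V/def2-TZVP//B3LYP-D3(BJ)/def2-SVP in the gas phase. The thermal step after that leads to a barrier of 17.0 kcal/mol in enthalpy above the separated molecules at ωB97M-V/def2-TZVP//B3LYP-D3(BJ)/def2-SVP in the gas phase. The free energy of activation is the difference in free energy between the saddle point and the starting molecules, at a chosen temperature and standard state. Its harmonic form comes out as a barrier of 29.7 kcal/mol in free energy (harmonic, 1 atm) above the separated molecules at ωB97M-V/def2-TZVP//B3LYP-D3(BJ)/def2-SVP in the gas phase. Treating the low modes differently yields a barrier of 30.0 kcal/mol in free energy (low modes after Grimme, 1 atm) above the separated molecules at ωB97M-V/def2-TZVP//B3LYP-D3(BJ)/def2-SVP in the gas phase. With the other standard state one obtains a barrier of 28.1 kcal/mol in free energy (low modes after Grimme, 1 M) above the separated molecules at ωB97M-V/def2-TZVP//B3LYP-D3(BJ)/def2-SVP in the gas phase.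

Finally, the level can be varied: keeping the structures of the saddle point and of the minima on both sides as B3LYP-D3(BJ)/def2-SVP gave them, the barrier in electronic energy above the separated molecules in the gas phase is 12.0 kcal/mol at B3LYP-D3(BJ)/def2-SVP, 14.4 kcal/mol at B3LYP-D3(BJ)/def2-TZVP, 13.9 kcal/mol at M06-2X/6-31G(d), 13.2 kcal/mol at PBE0-D3(BJ)/def2-TZVP and 16.0 kcal/mol at ωB97M-V/def2-TZVP.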